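The forecaster thought first of the ring in `c1ccccc1Cc1c(C#N)c(=O)[nH][c:5]([cH:4]1)[O:6][C:3](C)(C)[CH:2]=[CH2:8]>>C1([C@H:4]([CH2:8][CH:2]=[C:3](C)C)[C:5](=[O:6])NC(=O)C=1C#N)Cc1ccccc1`. It thought that the step would disrupt the ring at a cost in energy. As drawn, the step is a Claisen rearrangement of an allyl aryl ether. Reading the drawing: the ring has six atoms and carries the cyano group, the benzyl group and a carbonyl group. O6 stands on C5 and links the ring to C3, which bears two methyl groups. C2 and C8 are doubly bonded in the reactant. In the product C3-O6 is lost and C8-C4 is a new bond, C3 and C2 are doubly bonded, and O6 is a carbonyl oxygen on C5.

Now the forecaster's case for the barrier. It reasoned that the ring had only weak stabilisation to give up. It expected the product to gain a strong amide-like carbonyl at C5 and to keep conjugation with the cyano group. The forecaster argued that the two methyl groups on C3 would weaken the carbon-oxygen bond and would stabilise the partial positive charge at that tertiary allylic centre. It also expected the trisubstituted double bond between C3 and C2 to help. The forecaster judged that the cyano and carbonyl groups would make the ring oxygen fragment a better leaving partner, while C4 should be somewhat less nucleophilic. It expected the barrier to come out below that of the unsubstituted case. From these points the forecaster inferred its figure.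

Then the geometry. The forecaster pictured a dissociative transition state. It expected bond breaking to run ahead of bond making. It reasoned that the tertiary centre and the disruption of the ring would push the structure further in that direction. It expected C3-O6 to be stretched and the forming C8-C4 to remain the longer of the two.

Now the calculation. The geometries and energies were taken from the neural network potential OrbMol v2. Numbers mean gas-phase electronic energy, measured from the starting minimum, unless said otherwise. For this step the calculation shows a 25.1 kcal/mol barrier. The blind guess of 29.0 kcal/mol for the barrier was 3.9 kcal/mol too high. Across the step as a whole there is a reaction energy of -11.8 kcal/mol between the path's two minima. The barrier belongs to a single initial conformer.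

On to the bonds. The bond orders are Wiberg values, by GFN2-xTB. On the ring side the saddle point has C5-C4 with a bond order of 1.26 at the saddle and O6-C5 with a bond order of 1.43. On the allyl side it has C2-C3 with a bond order of 1.32 and C8-C2 with a bond order of 1.61.

That leaves the two bonds that break and form. The saddle point gives them C3-O6 with a bond order of 0.28 and C8-C4 with a bond order of 0.23.

Take C3-O6 in real distances. The reactant has a C3-O6 distance of 1.46 Å at the path's start, and the saddle point has C3-O6 at 2.08 Å in the transition state. The guess of 2.30 Å for C3-O6 ended up 0.22 Å too long.

Now the new bond. The product has a C8-C4 length of 1.56 Å at the path's product end, and the saddle point has a C8-C4 length of 2.37 Å at the transition state. The forecast of 2.45 Å for C8-C4 proved 0.08 Å too long. The potential approximates ωB97M-V/def2-TZVPD. To agree with DFT on like steps, the energy of the saddle point was lowered by three tenths of a kcal/mol.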